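`CCC[NH2+:8][BH3-:9].c1coc(C[CH:7]=[O:3])n1`

The question is what replacing the propyl group on N8 with a cyclopropyl group does to the barrier and the transition state of this double hydrogen transfer.

The propyl member is drawn as `CCC[NH2+:8][BH3-:9].c1coc(C[CH:7]=[O:3])n1>>CCC[NH:8][BH2:9].c1coc(C[CH2:7][OH:3])n1`. N8 carries the varied group, the hydrogen H8 and the boron B9, and B9 carries H9. H9-C7 and H8-O3 form while H8-N8 and B9-H9 break. The cyclopropyl member starts from `[BH3-:9][NH2+:8]C1CC1` and meets the same aldehyde, `O=CCc1ncco1`. The varied group thus stands on an atom that loses a bond, and it is bonded to the atom that holds B9.

The forecaster reasoned that the propyl group should donate slightly better toward nitrogen and that this should make the hydride on boron a little more willing to leave. The forecaster reasoned that the cyclopropyl ring should pull a little electron density from nitrogen and that this should make the proton on nitrogen somewhat more acidic. The two effects were expected to pull in opposite directions and to stay small. The forecaster expected the two barriers to land very close together, with the propyl member marginally lower because the hydride transfer was thought to be the more demanding component.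

Unless something else is named, an energy here is an electronic energy at ωB97M-V/def2-TZVP on geometries from B3LYP-D3(BJ)/def2-SVP in the gas phase and a barrier is counted from the separated molecules. The blind forecast that the two barriers would come out about the same does not hold: the barrier in electronic energy above the separated molecules at ωB97M-V/def2-TZVP//B3LYP-D3(BJ)/def2-SVP in the gas phase for the propyl member, 1.6 kcal/mol, is higher than that for the cyclopropyl member, 0.5 kcal/mol. On the size of the gap, the blind forecast of 0.6 kcal/mol for the gap between the two barriers in electronic energy above the separated molecules at ωB97M-V/def2-TZVP//B3LYP-D3(BJ)/def2-SVP in the gas phase came out 0.5 kcal/mol too small. In the calculation, the barrier in electronic energy above the separated molecules at ωB97M-V/def2-TZVP//B3LYP-D3(BJ)/def2-SVP in the gas phase of the propyl member lies 1.1 kcal/mol above that of the cyclopropyl member.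

The varied group stands on N8. The next bond to ask about is H8-N8. Bond orders are Wiberg bond orders in the IAO basis, at B3LYP-D3(BJ)/def2-SVP. The share of its change in bond order that H8-N8 has made at the transition state of the cyclopropyl member, 27%, is smaller than that at the transition state of the propyl member, 33%. On the oxygen side, H8-O3 at the transition state of the propyl member, 1.39 Å, is shorter than that bond at the transition state of the cyclopropyl member, 1.43 Å. On the carbon side, H9-C7 at the transition state of the propyl member, 1.31 Å, is shorter than that bond at the transition state of the cyclopropyl member, 1.35 Å. The two members are about the same in the H8-N8 distance, the B9-H9 distance, the share of its change in bond order that H8-O3 has made, the share of its change in bond order that H9-C7 has made and the share of its change in bond order that B9-H9 has made, all at the transition state.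

Each transition state can also be read bond against bond. At the transition state of the propyl member, H9-C7 is further along than H8-O3, and at the transition state of the propyl member, H8-O3 and H8-N8 are about equally far along. B9-H9 and H9-C7 are about equally far along at the transition state of the propyl member. At the transition state of the cyclopropyl member, H8-O3 is less advanced than H9-C7, and B9-H9 and H9-C7 are about equally far along at the transition state of the cyclopropyl member.

At the end of the step, the reaction energy in electronic energy between the separate, relaxed molecules of the two sides at ωB97M-V/def2-TZVP//B3LYP-D3(BJ)/def2-SVP in the gas phase for the propyl member, -26.5 kcal/mol, is higher than that for the cyclopropyl member, -27.6 kcal/mol. One comparison of the barriers remains. The barrier in electronic energy above the separated molecules at B3LYP-D3(BJ)/def2-SVP in the gas phase for the cyclopropyl member, -7.6 kcal/mol, and that for the propyl member, -6.8 kcal/mol, are about the same.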